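`C[C:9](=[CH2:8])[NH:7][CH2:1][CH2:2]O>>C/[C:9]([CH2:8][CH2:2]O)=[NH+:7]/[CH2-:1]` In this rearrangement two bonds change partners as drawn: C2-C8 forms and C2-C1 breaks. The starting molecule is an enamine whose nitrogen carries a hydroxyethyl chain and an isopropenyl group. The product is drawn with an iminium nitrogen beside a carbanionic methylene group, and the hydroxymethyl fragment now sits on the former alkene terminus.

In the order reactant end of the path, transition state, product end, the bonds that change, besides N7-C9, which goes from single to double as drawn, have these Wiberg orders (IAO basis, at B3LYP-D3(BJ)/def2-SVP): C2-C8 0.01, 0.45, 0.98; C2-C1 0.97, 0.38, 0.02; C1-N7 1.01, 1.29, 1.36; C9-C8 1.75, 1.42, 1.03. Both bonds end at C2, the carbon that bears the hydroxyl group, and among the bonds that form or break the one furthest along at the transition state is C2-C1, which breaks, at 62% of its change in bond order; the one least far along is C2-C8, which forms, at 45%. C2-C8 makes up 66% of the stretching of the two forming and breaking bonds in the transition state's imaginary mode (565i cm-1): the largest share.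

Atom by atom, the IAO charge, at B3LYP-D3(BJ)/def2-SVP, in e at the reactant end of the path, the transition state, the product end: C1 -0.15, -0.29, -0.41; C2 -0.04, -0.11, -0.02; C8 -0.43, -0.34, -0.26; C9 0.12, 0.03, -0.04; N7 -0.33, -0.16, -0.08. C1 is the methylene carbon attached to nitrogen, drawn neutral in the enamine and with a formal negative charge in the product; among the labelled atoms C1 has become more negative by 0.14 e on the way to the transition state, more than any other. N7 is the amine nitrogen, which keeps its hydrogen throughout and is drawn with a formal positive charge in the product; among the labelled atoms N7 has become more positive by 0.17 e on the way to the transition state, more than any other. The Wiberg orders of an atom's own changing bonds, summed at the reactant end of the path, then at the transition state, then at the product end: C1 (C2-C1 and C1-N7): 1.98, 1.67, 1.38, with a value at the transition state that is neither its lowest nor its highest by as much as 0.10.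

For the migration of the hydroxymethyl group from C1 to C8 the calculation gives an 81.4 kcal/mol barrier in electronic energy above the minimum at the reactant end of the path at ωB97M-V/def2-TZVP//B3LYP-D3(BJ)/def2-SVP in the gas phase.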